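Which bonds have to be made and broken on the way from left to right in `COC(=O)[CH:8]=[N+:3]=[N-:6].C[C:1](C)=[S:5]>>COC(=O)[C@@H:8]1[N:3]=[N:6][C:1](C)(C)[S:5]1`?

The step drawn here, read from left to right, is a 1,3-dipolar cycloaddition of a diazo compound to a thiocarbonyl group.

Two bonds have to be made: C8-S5 and N6-C1. C8-N3 drops to a single bond, and S5-C1 drops to a single bond; the drawing marks no bond as broken. The molecule on the left is the diazo compound `COC(=O)[CH:8]=[N+:3]=[N-:6]`. Its C8 carries one hydrogen and the methyl ester group, and it is double-bonded to N3. N3 bears the formal positive charge, and the terminal N6 bears the formal negative charge. The other molecule, `C[C:1](C)=[S:5]`, has its thiocarbonyl group between C1 and S5, and C1 carries two methyl groups. In the product `COC(=O)[C@@H:8]1[N:3]=[N:6][C:1](C)(C)[S:5]1` the five ring atoms run C8, N3, N6, C1, S5 and back to C8, and no atom bears a formal charge. S5 has become a ring sulfur with C8 and C1 as its two neighbours. C8 is a stereocentre in the product, with hydrogen, the ester carbon, N3 and S5 as its four neighbours.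

Each barrier stands above the separated molecules; barriers are told in electronic energy, at B3LYP-D3(BJ)/def2-SVP; the geometries are those optimised in the gas phase, and a solvent model enters by single-point energies on them. This step's barrier is 8.2 kcal/mol in a conductor-like polarizable continuum model of acetonitrile and 7.4 kcal/mol in the SMD (solvation model based on density) continuum model of acetonitrile, a shift of -0.8 kcal/mol with the change of model. Taking the 48 counted steps of the class together, the shift of the barrier has -0.6 kcal/mol as its median and -0.9 kcal/mol to -0.1 kcal/mol as the span of eight in ten; this step is one of the counted; it lies within that span. If a further step of this class is in question, take 0.6 kcal/mol off its barrier in the conductor-like model of acetonitrile to estimate the one in the SMD model of acetonitrile; that estimate has a margin of 0.5 kcal/mol (so far does the span reach from its median); the margin tells how well the one model's barrier can stand in for the other's, nothing on either model's accuracy; more than half of the median shift is margin here (0.5 kcal/mol of 0.6 kcal/mol): the direction carries to a further step, the size much less so. Worked through for this step, 8.2 kcal/mol less 0.6 kcal/mol equals 7.6 kcal/mol; the calculation in the SMD model of acetonitrile gives 7.4 kcal/mol; the gap, 0.2 kcal/mol, lies inside the margin; without the 0.6 kcal/mol of the rule the gap is 0.8 kcal/mol.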